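Two molecules stand on the left. In `c1csc([C:9]#[N+:5][O-:2])c1`, C9 sits on the ring carbon next to sulfur in a five-membered ring, and C9 is joined to N5, which bears O2. In `C=CC[CH:4]=[CH2:1]`, C1 is the methylene end of a double bond, and C4, the other atom of that bond, carries a chain of one methylene group and a second, terminal double bond.

The whole step reads `c1csc([C:9]#[N+:5][O-:2])c1.C=CC[CH:4]=[CH2:1]>>C=CC[C@@H:4]1[C:9](c2cccs2)=[N:5][O:2][CH2:1]1`.

As drawn, from left to right, this step is a 1,3-dipolar cycloaddition of a nitrile oxide to an alkene.

Which bonds have to change? Two bonds form: C9-C4 and O2-C1. C4-C1 drops to a single bond, and C9-N5 drops from a triple to a double bond. The sulfur ring and the terminal double bond of the chain stand unchanged in the drawing of `C=CC[C@H]1CON=C1c1cccs1`.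

Where was the saddle point found? It was optimised at B3LYP-D3(BJ)/def2-SVP, as were the minima on both sides, and the reacting atoms there form a ring of five atoms. Every other level in this account is a single point on those structures.

That leaves three open questions. What does each change of level do to the barrier? How high is the barrier at each level? What reaction energy belongs to each level?

The setting, unless another is named: electronic energy, B3LYP-D3(BJ)/def2-SVP, the gas phase, with a barrier measured from the separated molecules.

The first question comes first, taking one functional after another, and the remaining functional on each of its two basis sets. From B3LYP-D3(BJ)/def2-SVP to B3LYP/6-31G(d)//B3LYP-D3(BJ)/def2-SVP the barrier, counted from the separated molecules, rises by 5.8 kcal/mol (this shift includes the effect of dropping the dispersion correction); both barriers are in electronic energy in the gas phase. Next, from B3LYP-D3(BJ)/def2-SVP to PBE0-D3(BJ)/def2-TZVP//B3LYP-D3(BJ)/def2-SVP the barrier, counted from the separated molecules, rises by 1.9 kcal/mol; both barriers are in electronic energy in the gas phase. For the remaining functional, from B3LYP-D3(BJ)/def2-SVP to ωB97X-D/6-311+G(d,p)//B3LYP-D3(BJ)/def2-SVP the barrier, counted from the separated molecules, rises by 4.4 kcal/mol; both barriers are in electronic energy in the gas phase. On its other basis set, from B3LYP-D3(BJ)/def2-SVP to ωB97X-D/def2-SVP//B3LYP-D3(BJ)/def2-SVP the barrier, counted from the separated molecules, rises by 3.8 kcal/mol; both barriers are in electronic energy in the gas phase.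

Now the heights themselves, in the same order of levels. The starting point is a barrier of 9.5 kcal/mol at B3LYP-D3(BJ)/def2-SVP in the gas phase, in electronic energy, above the separated molecules. The first single point gives a barrier of 15.3 kcal/mol at B3LYP/6-31G(d)//B3LYP-D3(BJ)/def2-SVP in the gas phase, in electronic energy, above the separated molecules. Next stands a barrier of 11.4 kcal/mol at PBE0-D3(BJ)/def2-TZVP//B3LYP-D3(BJ)/def2-SVP in the gas phase, in electronic energy, above the separated molecules. The calculation then arrives at a barrier of 13.9 kcal/mol at ωB97X-D/6-311+G(d,p)//B3LYP-D3(BJ)/def2-SVP in the gas phase, in electronic energy, above the separated molecules. The list closes with a barrier of 13.3 kcal/mol at ωB97X-D/def2-SVP//B3LYP-D3(BJ)/def2-SVP in the gas phase, in electronic energy, above the separated molecules.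

How much energy lies between the two sides of the step? The optimised structures carry a reaction energy of -43.7 kcal/mol at B3LYP-D3(BJ)/def2-SVP in the gas phase, in electronic energy, between the separate, relaxed molecules of the two sides. The first single point gives a reaction energy of -38.7 kcal/mol at B3LYP/6-31G(d)//B3LYP-D3(BJ)/def2-SVP in the gas phase, in electronic energy, between the separate, relaxed molecules of the two sides. Next stands a reaction energy of -47.2 kcal/mol at PBE0-D3(BJ)/def2-TZVP//B3LYP-D3(BJ)/def2-SVP in the gas phase, in electronic energy, between the separate, relaxed molecules of the two sides. The calculation then arrives at a reaction energy of -47.1 kcal/mol at ωB97X-D/6-311+G(d,p)//B3LYP-D3(BJ)/def2-SVP in the gas phase, in electronic energy, between the separate, relaxed molecules of the two sides. The list closes with a reaction energy of -50.2 kcal/mol at ωB97X-D/def2-SVP//B3LYP-D3(BJ)/def2-SVP in the gas phase, in electronic energy, between the separate, relaxed molecules of the two sides.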